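Which groups sit on the reacting atoms of `CO[C:4]1=[CH:8][CH2:5][O:7][S@:6](=O)[CH2:9]1`? The ring runs C4, C8, C5, O7, S6, C9 and back to C4, six atoms as drawn, with a double bond between C4 and C8. C4 carries a methoxy group, and C8 bears one hydrogen. C5 and C9 are methylene groups: C5 is attached to O7, and C9 to S6. S6 carries an exocyclic oxygen by a double bond and is a stereocentre as drawn.

What becomes of this ring? The reaction as drawn is `CO[C:4]1=[CH:8][CH2:5][O:7][S@:6](=O)[CH2:9]1>>CO[C:4]([CH:8]=[CH2:5])=[CH2:9].O=[S:6]=[O:7]`.

The step drawn here, read from left to right, is a retro-hetero-Diels-Alder loss of sulfur dioxide from a sultine to a diene.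

Which bonds are lost? Two bonds break, C9-S6 and C5-O7, and these are the two ring bonds that join the sulfur and oxygen unit to the carbon chain. No new connection appears between atoms that were apart: the carbon chain C5, C8, C4, C9 stays linked as it was, and O7 stays on S6.

What happens to the bonds that remain? C9-C4 rises to a double bond, and C8-C5 rises to a double bond. C4-C8 drops to a single bond. O7-S6 rises to a double bond. The methoxy group and the hydrogen on C8 take no part in these changes.

What leaves the step? `[CH2:5]=[CH:8][C:4](=[CH2:9])OC` is an open chain in which C5 and C9 are now terminal methylene ends. In `O=[S:6]=[O:7]`, S6 bears two oxygens by double bonds and no carbon, and its stereocentre is gone.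

Gas phase, electronic energies, barriers from the reactant at its lowest located minimum; the geometries come from B3LYP-D3(BJ)/def2-SVP.

Between B3LYP-D3(BJ)/def2-SVP and B3LYP-D3(BJ)/def2-TZVP this step's barrier moves by -4.3 kcal/mol: from 17.9 kcal/mol to 13.6 kcal/mol.

Over 78 steps of the class, computed alike, that change has a median of -4.6 kcal/mol; its middle eight tenths run from -5.3 kcal/mol to -3.2 kcal/mol: this step lies inside that span.

What to allow for on a next step of this class computed alike: 1.4 kcal/mol around the barrier at B3LYP-D3(BJ)/def2-SVP with the class's median added, as in eight of ten or more of these steps.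

Held against this step: the sum, 13.3 kcal/mol, lies 0.3 kcal/mol from the barrier at B3LYP-D3(BJ)/def2-TZVP, 13.6 kcal/mol: inside the allowance.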